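`c1cc(C#N)ccc1[C@H](CC[N:7]1CCC(=CC1)c1ccc(F)cc1)O.c1c([CH2:5][Br:9])ccc(F)c1`

The bonds to read off this step are N7-C5 and C5-Br9: `c1cc(C#N)ccc1[C@H](CC[N:7]1CCC(=CC1)c1ccc(F)cc1)O.c1c([CH2:5][Br:9])ccc(F)c1>>N#Cc1ccc([C@@H](O)CC[N@@+:7]2([CH2:5]c3ccc(F)cc3)CC=C(c3ccc(F)cc3)CC2)cc1.[Br-:9]`. N7-C5 forms and C5-Br9 breaks, and no other bond changes. The change drawn is a substitution of halide by a tertiary amine.

What sits on the reacting atoms? N7 is the ring nitrogen of the substrate and carries three carbons and no hydrogen: two ring methylene carbons and a methylene of the side chain. The ring of the substrate is six-membered and holds one carbon-carbon double bond. Two methylene groups separate the ring nitrogen from a carbon bearing a hydroxyl group and a cyanophenyl ring. C5 is a methylene carbon between a fluorophenyl ring and Br9. In the product N7 carries four carbons and a formal positive charge, and Br9 stands alone as bromide.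

How long are the two changing bonds at the transition state, and how do those lengths compare with the drawn bonds on either side? The optimised reactant has a C5-Br9 distance of 1.98 Å at the reactant end of the path. The saddle point has N7-C5 at 2.13 Å and C5-Br9 at 2.51 Å in the transition state, and the product has N7-C5 at 1.53 Å at the path's end.

How much of each bond is present at the saddle point? Here, GFN2-xTB supplied the Wiberg bond orders and the charges. The calculation shows an N7-C5 bond order of 0.25 in the transition state and a C5-Br9 bond order of 0.52.

Which partner gives electrons, and which receives them? In the calculation, the substrate has given up charge at the transition state, and the fluorobenzyl bromide has taken up charge at the saddle point.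

That leaves the question of how high the step is. The neural network potential OrbMol v2 supplied the geometries and energies. For energies, the measure is gas-phase electronic energy, from the partners' complex, except where stated. The computed step has a 22.3 kcal/mol barrier. The path was followed from a single starting conformer. The potential approximates ωB97M-V in def2-TZVPD.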